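`C1COC([C:7](C2OCCO2)=[O+:3][O-:4])O1.C[OH:6]`

Two ring groups sit on carbon C7 and a methyl group sits on oxygen O6 in the step as drawn: `C1COC([C:7](C2OCCO2)=[O+:3][O-:4])O1.C[OH:6]>>C[O:6][C:7](C1OCCO1)(C1OCCO1)[O:3][OH:4]`. The step drawn here, read from left to right, is an addition of the O-H bond of a single water or alcohol molecule across a carbonyl oxide, computed in the gas phase.

The left side holds two separate molecules. One is the carbonyl oxide `C1COC([C:7](C2OCCO2)=[O+:3][O-:4])O1`, with a chain of C7, O3 and O4: a double bond joins C7 to O3, and a single bond runs on to the end oxygen O4. O3 carries the formal positive charge and O4 carries the formal negative charge, and O4 has no hydrogen on this side. Each ring group is a five-membered ring of two oxygens and three carbons, attached through the carbon between its two oxygens. Those two attachment carbons are the neighbours of C7 that stay in place in the drawing, each with two oxygens of its own. The other molecule is methanol, `C[OH:6]`, whose O6 holds H6.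

The right side holds one molecule, `C[O:6][C:7](C1OCCO1)(C1OCCO1)[O:3][OH:4]`, with no formal charges. Two bonds are new: C7-O6 forms, which places a methoxy group on C7, and O4-H6 forms, which ends the chain in a hydroperoxide group. One bond is gone: O6-H6 breaks, and H6 is the one hydrogen whose place differs between the two sides. C7-O3 drops to a single bond. On the product side, C7 carries the two oxygens O3 and O6.

A single level serves throughout, B3LYP-D3(BJ)/def2-SVP in the gas phase, for geometries and harmonic frequencies too; for both reaction energies the reactant side's energy is taken off the product side's: a difference between the separate, relaxed molecules of the two sides; in this class two molecules become one; free energies are for ideal gases at 298.15 K, each species at 1 atm. This step has an electronic reaction energy of -56.3 kcal/mol; in free energy it stands at -39.5 kcal/mol: a correction of +16.8 kcal/mol. The entropy term alone comes to +14.0 kcal/mol: the product is one molecule where two moved and turned freely, and that motion is now vibration; the rest of the correction, +2.8 kcal/mol, is zero-point energy and thermal enthalpy. Taking every class together, over 22,021 computed steps in which two molecules become one, none larger than 28 non-hydrogen atoms, the median of the corrections is +18.1 kcal/mol and four in five fall between +16.1 kcal/mol and +19.7 kcal/mol; so a step of no known class is estimated by its electronic reaction energy plus 18.1 kcal/mol, with 2.0 kcal/mol as the margin. The margin is too narrow for some kinds of joining, though, whose correction is only about 15 kcal/mol. Among 95 counted steps of this class the median correction is +15.4 kcal/mol; +13.6 kcal/mol to +16.6 kcal/mol holds four in five; this step's own correction lies over that range. With the class known, add 15.4 kcal/mol to a further step's electronic reaction energy to get the one in free energy, with a margin of 1.8 kcal/mol, that range's farthest reach from its median; neither margin says how accurate a reaction energy is at this level: each measures the spread of the correction. The coarser rule, worked on this step, gives -38.2 kcal/mol where the calculation has -39.5 kcal/mol: 1.3 kcal/mol apart, inside the coarser rule's margin of 2.0 kcal/mol. With the class known, -56.3 kcal/mol plus 15.4 kcal/mol comes to -40.9 kcal/mol, which leaves 1.4 kcal/mol to the computed -39.5 kcal/mol, inside the class's margin of 1.8 kcal/mol; on this step the rule by the count of molecules is the closer of the two; a step beyond the end of the class's range that lies nearer the median can still lie inside the class's margin, which is that range's longer side.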